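What exactly is "the barrier" for `CO[C:6]1=[N:3][C@H:9](c2cccc([N+](=O)[O-])c2)[CH2:7]1>>CO[C:6](/[N:3]=[CH:9]/c1cccc([N+](=O)[O-])c1)=[CH2:7]`, given that several numbers get quoted for it?

Start with the bonds. C7-C9 breaks: it joins the ring methylene carbon C7 to C9, the carbon that carries the nitrophenyl group. C7-C6 rises to a double bond. N3-C9 rises to a double bond. C6-N3 drops to a single bond, and the methoxy group stays on C6. Read the two structures side by side. The reactant holds a four-membered ring beside the nitrophenyl ring, and in the product the nitrophenyl ring is the only ring left. C9 is a stereocentre in the reactant and a doubly bonded carbon in the product.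

As drawn, from left to right, this step is a four-electron ring opening of a 1-azetine.

So a few things are open. How high does the saddle point between these two structures stand? From which point is that height counted? How far does the figure move when the energy method changes on the very same geometries? And where does the step end?

We need one convention for every height: what follows is electronic energy at ωB97M-V/def2-TZVP on geometries from B3LYP-D3(BJ)/def2-SVP in the gas phase wherever nothing else is named, with each barrier counted from the reactant at its lowest located minimum. The step faces a barrier in electronic energy above the reactant at its lowest located minimum at ωB97M-V/def2-TZVP//B3LYP-D3(BJ)/def2-SVP in the gas phase that comes to 34.8 kcal/mol.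

Now the starting point of that count. One molecule enters this step, so two separate partners play no part in it. The path itself offers a starting point too. A count from there gives a barrier in electronic energy above the minimum at the reactant end of the path at ωB97M-V/def2-TZVP//B3LYP-D3(BJ)/def2-SVP in the gas phase that comes to 34.8 kcal/mol.

Then the level of theory. A quoted barrier carries its level with it, and the same structures can be read at several.

On the geometries optimised at B3LYP-D3(BJ)/def2-SVP, the saddle point's and those of the minima on both sides, the barrier in electronic energy above the reactant at its lowest located minimum in the gas phase comes to 29.5 kcal/mol at B3LYP-D3(BJ)/def2-SVP, 30.1 kcal/mol at B3LYP-D3(BJ)/6-31G(d), 34.1 kcal/mol at M06-2X/def2-TZVP, 36.4 kcal/mol at ωB97X-D/def2-SVP and 34.8 kcal/mol at ωB97M-V/def2-TZVP.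

Each of these can be set beside the level that produced the geometries.

In electronic energy in the gas phase, the change from B3LYP-D3(BJ)/def2-SVP to B3LYP-D3(BJ)/6-31G(d)//B3LYP-D3(BJ)/def2-SVP moves the barrier, counted from the reactant at its lowest located minimum, by 0.6 kcal/mol, which counts as about the same. In electronic energy in the gas phase, the change from B3LYP-D3(BJ)/def2-SVP to M06-2X/def2-TZVP//B3LYP-D3(BJ)/def2-SVP raises the barrier, counted from the reactant at its lowest located minimum, by 4.6 kcal/mol. In electronic energy in the gas phase, the change from B3LYP-D3(BJ)/def2-SVP to ωB97X-D/def2-SVP//B3LYP-D3(BJ)/def2-SVP raises the barrier, counted from the reactant at its lowest located minimum, by 6.9 kcal/mol.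

Where does the step end, then?

The step has a reaction energy in electronic energy between the minima at the two ends of the path at B3LYP-D3(BJ)/def2-SVP in the gas phase that comes to -0.4 kcal/mol. The same step shows a reaction energy in electronic energy between the minima at the two ends of the path at ωB97M-V/def2-TZVP//B3LYP-D3(BJ)/def2-SVP in the gas phase that comes to 6.1 kcal/mol.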